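`COC(OC)[C:3]#[N+:9][S-:5].FC(F)(F)[C:7]#[CH:6]>>COC(OC)[c:3]1[n:9][s:5][cH:6][c:7]1C(F)(F)F`

`Fc1ccccc1[C:3]#[N+:9][S-:5].FC(F)(F)[C:7]#[CH:6]>>Fc1ccccc1-[c:3]1[n:9][s:5][cH:6][c:7]1C(F)(F)F`

The two reactions shown share their class: either one, taken from left to right as drawn, is a 1,3-dipolar cycloaddition of a nitrile sulfide to an alkyne.

Both reactions share the alkyne: C6 carries hydrogen, C7 carries the trifluoromethyl group, and a triple bond joins the two. Both also share the three-atom chain C3, N9, S5 of the nitrile sulfide, with the formal plus charge on N9 and the formal minus charge on S5. Each left-hand side is two separate molecules, nitrile sulfide and alkyne. Each right-hand side is one neutral molecule with a five-membered ring. Reading round that ring: C3, N9, S5, C6, C7, and back to C3.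

New on the right-hand side: C3-C7 forms and S5-C6 forms, the same two bonds in both members. Gone: the formal charges and the two triple bonds. C3-N9 and C7-C6 are drawn triple on the left-hand side and as ring bonds on the right-hand side. No connection between atoms is cut.

The one changed group sits on C3. In the dimethoxymethyl member it is a carbon holding one hydrogen and two methoxy groups. In the 2-fluorophenyl member it is a benzene ring bonded to C3 through one ring carbon, with fluorine on the neighbouring ring carbon. On the left-hand side, C3 is the end of the chain, triple-bonded to N9. On the right-hand side, it is the ring carbon between N9 and C7. On both sides the group stands directly on an atom whose bonds change.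

Right-hand side less left-hand side, taken between the separate, relaxed molecules of the two sides: that is either member's reaction energy; neither the kind of energy nor the medium changes: each number is an electronic reaction energy in the gas phase; which member has the lower, that is the more negative, reaction energy is said only for differences above 1.0 kcal/mol; structures are not part of the comparison: reactants and products are those optimised at B3LYP-D3(BJ)/def2-SVP for both levels. At B3LYP-D3(BJ)/def2-SVP the dimethoxymethyl member shows a reaction energy of -90.6 kcal/mol, the 2-fluorophenyl member one of -84.1 kcal/mol: a difference of 6.5 kcal/mol, and the dimethoxymethyl member lies lower. Taken at ωB97M-V/def2-TZVP, the reaction energy is -95.4 kcal/mol in the dimethoxymethyl member's case and -91.6 kcal/mol in the 2-fluorophenyl member's: a difference of 3.8 kcal/mol, and the dimethoxymethyl member lies lower. Run the 2-fluorophenyl member's reaction forwards and the dimethoxymethyl member's backwards, on paper: the energy of that exchange is the 2-fluorophenyl member's reaction energy less the dimethoxymethyl member's. The shifts from B3LYP-D3(BJ)/def2-SVP to ωB97M-V/def2-TZVP are -4.8 kcal/mol (the dimethoxymethyl member) and -7.5 kcal/mol (the 2-fluorophenyl member); with its sign, the difference is +6.5 kcal/mol before and +3.8 kcal/mol after the change, 2.7 kcal/mol apart. The count for this class covers 434 pairs built from 325 reactions: this change of level shifts a reaction energy by 6.5 kcal/mol and the difference within a pair by 0.5 kcal/mol, median sizes; in eight pairs out of ten the difference changes by at most 1.1 kcal/mol; a lower member can be named at B3LYP-D3(BJ)/def2-SVP in 229 pairs: at ωB97M-V/def2-TZVP the same member is lower in 199, the other in 6, and the call is too close in 24; this pair was itself counted for the class. If a pair is a new one of this class, the difference at B3LYP-D3(BJ)/def2-SVP serves as the estimate at ωB97M-V/def2-TZVP, to within 1.1 kcal/mol eight times out of ten; of the 229 ranked pairs the ranking survives in 199; for a single reaction energy the median shift is 6.5 kcal/mol: at least twice a difference's 0.5 kcal/mol; what is measured is the change of level, not the error of either level. This pair's own difference changes by 2.7 kcal/mol between the two settings, outside the rule's 1.1 kcal/mol; and the dimethoxymethyl member keeps the lower reaction energy from B3LYP-D3(BJ)/def2-SVP to ωB97M-V/def2-TZVP.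

How often such an estimate holds was counted on some computed cases of the class; for further cases it may hold less often.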